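`O=c1o[cH:4][c:7](C(F)(F)F)[cH:9][cH:5]1.CC(C)(C)[C:6]#[CH:2]>>CC(C)(C)[C:6]1=[CH:2][C@H:5]2C(=O)O[C@@H:4]1[C:7](C(F)(F)F)=[CH:9]2`

`O=c1o[cH:4][c:7](C(F)(F)F)[cH:9][cH:5]1.CO[C:6]#[CH:2]>>CO[C:6]1=[CH:2][C@H:5]2C(=O)O[C@@H:4]1[C:7](C(F)(F)F)=[CH:9]2`

The two reactions shown share their class: either one, taken from left to right as drawn, is a Diels-Alder reaction of a 2-pyrone with an alkyne.

The tert-butyl member and the methoxy member have the same pyrone on the left-hand side: a six-membered ring of the ring oxygen, C4, C7, C9, C5 and the carbonyl carbon, in that order, with the trifluoromethyl group on C7. Its partner in each reaction is a terminal alkyne, with a triple bond between C6 and C2 and a hydrogen on C2. On the right-hand side of each reaction stands one bicyclic molecule. C4 and C5 are its bridgeheads, linked by three bridges of two atoms each: C6 and C2, C7 and C9, and the ring oxygen with the carbonyl carbon. The right-hand side has two bonds that the left-hand side lacks: C5-C2 and C4-C6. No bond between two atoms is gone as drawn. C2-C6, a triple bond on the left-hand side, is a double bond on the right-hand side. In the former pyrone ring, C7-C4 and C5-C9 drop to single bonds, and C9-C7 rises to a double bond. The one group that is changed stands on C6: a tert-butyl group in the tert-butyl member, and a methoxy group, attached through its oxygen, in the methoxy member. On each side it sits on an atom whose bonds change: an alkyne carbon on the left-hand side, and on the right-hand side a double-bonded carbon that is also bonded to C4.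

The structures of reactants and products were optimised once, at B3LYP-D3(BJ)/def2-SVP, and both levels use them; what is compared throughout is the electronic reaction energy in the gas phase; either member's reaction energy is a difference between the separate, relaxed molecules of the two sides: right-hand side less left-hand side; a difference of 1.0 kcal/mol or less is too close to call; above that, the lower reaction energy is the more negative or less positive one.

At M06-2X/def2-TZVP, -36.3 kcal/mol is computed as the reaction energy of the tert-butyl member, -45.4 kcal/mol as that of the methoxy member: the methoxy member is lower in reaction energy by 9.1 kcal/mol.

The reaction energies at ωB97M-V/def2-TZVP are -41.4 kcal/mol (the tert-butyl member) and -50.7 kcal/mol (the methoxy member): a difference of 9.3 kcal/mol, and the methoxy member lies lower.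

Subtracting the tert-butyl member's reaction energy from the methoxy member's gives the energy of a formal exchange: the methoxy member's reaction forwards, the tert-butyl member's backwards.

From M06-2X/def2-TZVP to ωB97M-V/def2-TZVP, -5.1 kcal/mol is the shift of the tert-butyl member's reaction energy and -5.3 kcal/mol that of the methoxy member's; the difference reads -9.1 kcal/mol at M06-2X/def2-TZVP and -9.3 kcal/mol at ωB97M-V/def2-TZVP and so changes by 0.2 kcal/mol.

For 550 counted pairs from 320 reactions of the class, by size, reaction energies shift by 4.8 kcal/mol in the median and differences change by 0.5 kcal/mol; eight in ten differences change by no more than 0.8 kcal/mol; a lower member is named at M06-2X/def2-TZVP in 435 pairs; at ωB97M-V/def2-TZVP that member stays lower in 402, gives way in none, and the call is too close in 33; this pair is one of the pairs counted for the class.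

On a further pair from this class, no correction is applied: the difference at M06-2X/def2-TZVP is taken over at ωB97M-V/def2-TZVP, and eight times out of ten that misses by 0.8 kcal/mol or less; in 402 of the 435 ranked pairs the lower member stays the same; single reaction energies are shifted at least twice as much, 4.8 kcal/mol against 0.5 kcal/mol in the median; the counts compare one setting with the other and give no verdict on either level.

In this pair the difference changes by 0.2 kcal/mol, within the rule's 0.8 kcal/mol; and the methoxy member keeps the lower reaction energy from M06-2X/def2-TZVP to ωB97M-V/def2-TZVP.

How often such an estimate holds was counted on some computed cases of the class; for further cases it may hold less often.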